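`C[CH:6]=[O:9].N[O:8][CH:1]=O`

Two bonds have to be made, C6-O8 and O9-C1, and one has to be broken, C1-O8. The partners are `C[CH:6]=[O:9]` and `N[O:8][CH:1]=O`, and what they give is `C[C@@H:6]([O:9][CH:1]=O)[O:8]N`.

What does each atom do? In the aldehyde, C6 is doubly bonded to O9. In the other molecule, O8 links the amino nitrogen to the formyl carbon C1. The formyl group leaves O8 and is taken up by O9, while O8, still carrying its nitrogen, attaches to C6. In the drawn product the link C6-O9 drops to a single bond.

What shape does the saddle point have? The reacting atoms C6, O9, C1 and O8 form a ring of four atoms there. The saddle point and the minima on both sides were optimised at B3LYP-D3(BJ)/def2-SVP in the gas phase; every other level named below is a single point on those structures.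

How high is the barrier at the geometry's own level? A convention comes in here: what follows is electronic energy at B3LYP-D3(BJ)/def2-SVP in the gas phase wherever nothing else is named, with each barrier counted from the separated molecules. For this exchange the calculation finds a barrier in electronic energy above the separated molecules at B3LYP-D3(BJ)/def2-SVP in the gas phase that comes to 34.2 kcal/mol.

How much does that number move when the level changes while the structures stay as they are? One further level yields a barrier in electronic energy above the separated molecules at M06-2X/def2-TZVP//B3LYP-D3(BJ)/def2-SVP in the gas phase that comes to 37.8 kcal/mol. As for the shift, set against B3LYP-D3(BJ)/def2-SVP, M06-2X/def2-TZVP//B3LYP-D3(BJ)/def2-SVP raises the barrier, counted from the separated molecules, by 3.6 kcal/mol, both in electronic energy in the gas phase.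

And the remaining level? On the same structures it comes out as a barrier in electronic energy above the separated molecules at ωB97M-V/def2-TZVP//B3LYP-D3(BJ)/def2-SVP in the gas phase that comes to 36.9 kcal/mol. Set against B3LYP-D3(BJ)/def2-SVP, ωB97M-V/def2-TZVP//B3LYP-D3(BJ)/def2-SVP raises the barrier, counted from the separated molecules, by 2.7 kcal/mol, both in electronic energy in the gas phase.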